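What does a nitrile sulfide make with an aldehyde that bears a thiophene ring, which bonds change between which atoms, and how high is the barrier of the step? In the drawn reaction, `[CH:3]#[N+:1][S-:4].c1csc([CH:2]=[O:6])c1>>c1csc([C@H:2]2[S:4][N:1]=[CH:3][O:6]2)c1`, C3 of the nitrile sulfide carries one hydrogen beside its triple bond to N1, and S4, at the other end of the chain, is bound to N1 alone. In the aldehyde, C2 carries one hydrogen and the thiophene ring, joined through the ring carbon next to the ring sulfur, and O6 is bound to C2 alone. As drawn, from left to right, this step is a 1,3-dipolar cycloaddition of a nitrile sulfide to a carbonyl group.

The nitrile sulfide is a chain of three heavy atoms, C3, N1 and S4, drawn with a formal positive charge on N1 and a formal negative charge on S4. Its two ends, C3 and S4, are the atoms that take up new bonds. The aldehyde brings its carbonyl group, the double bond O6-C2. Two bonds form: C3-O6 joins the carbon end of the chain to the carbonyl oxygen, and S4-C2 joins the sulfur end to the carbonyl carbon. O6-C2 drops to a single bond. C3-N1, drawn as a triple bond in the nitrile sulfide, is drawn as a double bond in the product. The thiophene ring carries no label and is drawn unchanged on both sides.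

The product, `[CH:3]1=[N:1][S:4][C@H:2](c2cccs2)[O:6]1`, holds a new five-membered ring of one nitrogen, one oxygen, one sulfur and two carbons. In it, C2 bears its hydrogen, the thiophene ring, O6 and S4 and is drawn as a stereocentre, and both formal charges are gone.

Both barriers count from the separated molecules, at B3LYP-D3(BJ)/def2-SVP, with geometries and harmonic frequencies of that level, as ideal gases at 298.15 K and 1 atm each; in this class two molecules meet at the saddle point. A Gibbs free energy of activation adds to the electronic barrier the changes in zero-point energy, thermal enthalpy and, times minus the temperature, entropy. In electronic energy 4.2 kcal/mol, in free energy 16.5 kcal/mol: this reaction's correction comes to +12.3 kcal/mol. Two molecules become one unit at the saddle point, so free motion turns into vibration: the entropy term alone comes to +11.6 kcal/mol. In the 42 reactions counted for this class the median correction is +13.8 kcal/mol, four in five from +12.3 kcal/mol to +15.1 kcal/mol; here it lies at the lower end of that range. Adding 13.8 kcal/mol to the electronic barrier of each of these reactions gave the one in free energy to within 1.5 kcal/mol in at least four cases in five: the margin to keep. 4.2 kcal/mol plus 13.8 kcal/mol makes 18.0 kcal/mol; computed: 16.5 kcal/mol; the gap, 1.5 kcal/mol, lies inside the margin.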